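`[cH:4]1c(cc[c:1]([c:7]1-[c:9]1[c:6](cc(c[n:5]1)C)[CH3:2])[Cl:8])N1Cc2c(nc(nc2)N2CCC(CC2)O)CC1`
`c1c(ccc(c1)-c1c([s:12][c:10](-[c:15]2[c:13](cc(c[cH:11]2)Cl)[Cl:14])[c:16]1C)C(=O)CC)S(N)(=O)=O`

The moving part is a single bond between rings: C7-C9 in compound P, `[cH:4]1c(cc[c:1]([c:7]1-[c:9]1[c:6](cc(c[n:5]1)C)[CH3:2])[Cl:8])N1Cc2c(nc(nc2)N2CCC(CC2)O)CC1`, and C15-C10 in compound Q, `c1c(ccc(c1)-c1c([s:12][c:10](-[c:15]2[c:13](cc(c[cH:11]2)Cl)[Cl:14])[c:16]1C)C(=O)CC)S(N)(=O)=O`. In compound P, C7 belongs to a benzene ring and C9 to a pyridine ring; in compound Q, C15 belongs to a benzene ring and C10 to a thiophene ring. In each the step is the passage of two linked aromatic rings through one plane. Each molecule also carries groups remote from the axis. In compound P the benzene ring holds a saturated nitrogen ring fused to a pyrimidine, and that pyrimidine bears a piperidine ring with a hydroxyl group, while the pyridine ring holds a further methyl group. In compound Q the benzene ring holds a further chlorine opposite C15, and the thiophene ring holds a propanoyl group and a phenyl ring with a sulfonamide group. The source of coordinates and energies is a neural network potential named OrbMol v2. The atoms flanking each axis come next. Of the four atoms beside the axis of compound P, C4 bears a hydrogen, C1 bears a chlorine, N5 is bare and C6 bears a methyl group. Around C15-C10 of compound Q, C13 bears a chlorine, C11 bears a hydrogen, C16 bears a methyl group and S12 is bare. These patterns run parallel, position for position. The difference lies in the bare atom: the nitrogen of a pyridine ring in compound P, the sulfur of a thiophene ring in compound Q.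

Compound P is taken first. Going through the plane brings C1 of compound P past N5 and C4 past C6. The twist of one ring against the other of compound P is about 75° at the outset, 1° at the top and about 70° at the finish. At the top the torsion angle C1-C7-C9-C6 of compound P comes to 180°. The contacts on each edge of the axis can then be read in turn. On the edge where C1 of compound P faces N5, the closest contact at the top is Cl8···N5 at 2.80 Å. Where C4 of compound P passes C6, H4···H2 closes to 1.93 Å at the top. The axis itself and the angle beside it complete the geometry. At the top C7-C9 of compound P comes to 1.51 Å; it is 1.49 Å at the outset and 1.49 Å at the finish. At the outset the angle C1-C7-C9 of compound P is 122°, at the top 124°, at the finish 123°. Values are gas-phase electronic energy, measured from the starting form. The turn carries a barrier of 14.2 kcal/mol for compound P. Each barrier comes from one starting conformer only. The end of compound P lies at 0.1 kcal/mol against the start, which counts as level.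

Compound Q follows the same path through the plane. At the top C13 of compound Q faces S12 and C11 faces C16. At the top the twist of one ring against the other of compound Q comes to 0°; it is about 65° at the outset and about 80° at the finish. At the top, where C13 of compound Q meets S12, Cl14···S12 is down to 2.93 Å. The climb here amounts to a barrier of 8.8 kcal/mol for compound Q. The end of compound Q lies at 0.6 kcal/mol against the start, which counts as level. The potential imitates ωB97M-V with def2-TZVPD. Set side by side, the results give one comparison. Compound Q passes over a barrier 5.4 kcal/mol lower than that of compound P. The remote groups also differ between them, as the drawings show. These are different molecules, so a gap in barrier need not come from the axis alone. Each figure belongs to a single path across the plane. One way over the top was found per molecule, and more may exist.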